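We have one bond to make in `CC(C)(C)[C:9]#[N+:3][N-:8]/[C:6](C)=[N:5]/C1CC1>>CC(C)(C)[c:9]1[n:5](C2CC2)[c:6](C)[n:8][n:3]1`, and that is C9-N5; as drawn, we have nothing to break. The step drawn here, read from left to right, is a ring closure of an N-imidoyl nitrile imine to a 4H-1,2,4-triazole. Let us walk along the chain on the board. C9 carries the tert-butyl group and a triple bond to N3, and N3 is bonded to N8. N8 is bonded to C6, and C6 carries a methyl group and a double bond to N5, which bears the cyclopropyl group. C9 and N5 are the two ends of this chain, so a ring closes when they join. The ring in the product is five-membered.

A word on terms for what comes next: by bond order is meant the Wiberg bond order in the IAO basis, by charge the IAO charge, at B3LYP-D3(BJ)/def2-SVP. Now we can put our questions. How far apart are the two ends at the saddle point? How much has the new bond formed by then, and what has happened to the bonds along the chain? Do the charges on the two ends move?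

For the distance, the calculation places C9-N5 at 2.47 Å at the transition state, and we set beside it C9-N5 at 1.39 Å at the product end of the path. Turning to the new bond itself, we see a bond order of 0.19 for C9-N5 at the transition state, and C9-N5 has covered 12% of the way to its product bond order. Along the chain, the optimised structure has a bond order of 2.23 for C9-N3, a bond order of 1.68 for C6-N5 and a bond order of 1.16 for N8-C6. At one end of the new bond, we compare a charge of 0.03 e on C9 at the reactant end of the path with a charge of 0.11 e on C9 at the transition state. At the other end, we compare a charge of -0.37 e on N5 at the reactant end of the path with a charge of -0.35 e on N5 at the transition state.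

Where does all this put the saddle point between reactant and product? The saddle point is early.

So how high is the climb, and where does the step end? Unless the sentence names something else, read every energy as electronic energy at ωB97M-V/def2-TZVP on geometries from B3LYP-D3(BJ)/def2-SVP in the gas phase and every barrier as measured from the reactant at its lowest located minimum. For the climb, the calculation gives a 2.8 kcal/mol barrier at ωB97M-V/def2-TZVP//B3LYP-D3(BJ)/def2-SVP in the gas phase, in electronic energy, above the reactant at its lowest located minimum. The step ends with a -58.7 kcal/mol reaction energy at ωB97M-V/def2-TZVP//B3LYP-D3(BJ)/def2-SVP in the gas phase, in electronic energy, between the reactant and the product, each at its lowest located minimum.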